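Bonds to make and break in `O=[C:9]1CN[CH2:2]1.C=[C:5]=[O:6]>>C=[C:5]1[O:6][C:9](=O)CN[CH2:2]1`: C2-C5 and C9-O6 form, C2-C9 breaks. In this step a carbon-carbon bond forms, a carbon-oxygen bond forms, a carbon-carbon bond breaks and a carbon-oxygen double bond becomes a single bond; the steps of its class, steps that start from two molecules, taken from a public data set and computed anew, all share this pattern of bonds between the same elements. The sorting looks at the changing bonds and at which of them share an atom, at nothing beyond in the molecules; the members hold up to 10 non-hydrogen atoms. The ring partner is a saturated four-membered ring of three carbons and one nitrogen, and that nitrogen carries one hydrogen. C9 is its ketone carbon, with the carbonyl oxygen outside the ring. C9 is bonded to two ring methylene carbons. One of them is C2, which bears two hydrogens and is also bonded to the ring nitrogen. The other methylene links C9 to the nitrogen on the opposite side of the ring. The second molecule is ketene, a chain of three heavy atoms: a methylene end, then C5, then O6, with a double bond on each side of C5. C5 has no hydrogen, and O6 is a terminal oxygen. At the saddle point the reacting atoms C2, C5, O6 and C9 form a ring of four atoms. C5-O6 drops to a single bond. New in the product is a six-membered lactone ring, widened by C5 and O6. C5 now bears C2, O6 and a methylene outside the ring through a double bond, and C9 is now an ester carbonyl carbon bonded to O6. The geometries come from B3LYP-D3(BJ)/def2-SVP; the barriers, electronic energies in the gas phase, count from the separated molecules. The barrier of this step: 55.5 kcal/mol at B3LYP/def2-SVP; 50.0 kcal/mol at B3LYP-D3(BJ)/def2-SVP; the move, -5.5 kcal/mol. That move has a median of -5.4 kcal/mol in its class (73 steps computed alike) and runs from -7.3 kcal/mol to -4.3 kcal/mol in eight of ten: this step lies inside that span. For a next step computed alike expect the barrier at B3LYP-D3(BJ)/def2-SVP within 1.9 kcal/mol of its barrier at B3LYP/def2-SVP plus the class's median: it held in eight of ten or more of these steps. With nothing added this step's barriers at B3LYP/def2-SVP and at B3LYP-D3(BJ)/def2-SVP lie 5.5 kcal/mol apart; the sum with the median, 50.1 kcal/mol, is 0.1 kcal/mol off, within the allowance. This step is itself among the 73 steps counted.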